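The reaction as drawn is `C/[CH:6]=[CH:1]/[CH:7]=[CH2:5].Clc1ccccc1[CH:4]=[O:8]>>C[C@H:6]1[CH:1]=[CH:7][CH2:5][O:8][C@@H:4]1c1ccccc1Cl`. C6, one end of the diene, carries the methyl group, and C5, the other end, carries only hydrogens. The aldehyde carbon C4 carries a 2-chlorophenyl ring in this member. In the second member an oxazol-2-yl ring stands in its place, as in `c1coc([CH:4]=[O:8])n1`. The varied group therefore sits directly on an atom that gains a bond. C6-C4 forms, C5-O8 forms, and a ring of six atoms closes.

What should the ring on C4 do to the barrier? The forecaster reasoned that the carbonyl would be the electron-poor partner and that any group raising the positive charge at C4 should lower the barrier. The forecaster expected the oxazol-2-yl ring to pull density out of the carbonyl more effectively than the 2-chlorophenyl ring. The forecaster argued that conjugation with the benzene ring would stabilise the starting aldehyde of the 2-chlorophenyl member. The forecaster thought the oxazol-2-yl ring would be smaller and flatter, so C6 should reach C4 with less hindrance. The forecaster concluded that the oxazol-2-yl member would have the lower barrier, and it judged how wide the gap would be.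

The setting, unless another is named: electronic energy, ωB97M-V/def2-TZVP//B3LYP-D3(BJ)/def2-SVP, the gas phase, with a barrier measured from the separated molecules. On the order of the two barriers: the blind forecast that the oxazol-2-yl member would have the lower barrier holds: the barrier in electronic energy above the separated molecules at ωB97M-V/def2-TZVP//B3LYP-D3(BJ)/def2-SVP in the gas phase for the oxazol-2-yl member, 23.7 kcal/mol, is lower than that for the 2-chlorophenyl member, 26.7 kcal/mol. The blind forecast of 2.5 kcal/mol for the gap by which the oxazol-2-yl member would lie below the other, both barriers taken in electronic energy above the separated molecules at ωB97M-V/def2-TZVP//B3LYP-D3(BJ)/def2-SVP in the gas phase, came out 0.5 kcal/mol too small, which counts as a hit. With the ring on C4 exchanged, the barrier in electronic energy above the separated molecules at ωB97M-V/def2-TZVP//B3LYP-D3(BJ)/def2-SVP in the gas phase of the oxazol-2-yl member lies 3.0 kcal/mol below that of the 2-chlorophenyl member.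

What do the new bonds look like at the transition state? By bond order is meant the Wiberg bond order in the IAO basis, by charge the IAO charge, at B3LYP-D3(BJ)/def2-SVP. The reacting atoms form a ring of six atoms in each member, and the shape is exo. C4 carries the changed ring. The bond to ask about next is C6-C4, and then C5-O8 at the carbonyl oxygen. For these two bonds and their diene ends, the two members are about the same in the C6-C4 distance, the C5-O8 distance, the charge on C6 and the charge on C5, all at the transition state. Within the 2-chlorophenyl member, C5-O8 and C6-C4 are about equally far along at the transition state of the 2-chlorophenyl member. Along the path, the transition state is central in both members.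

What, then, of the carbonyl atoms themselves? The charge on C4 at the transition state of the oxazol-2-yl member, 0.11 e, is more negative than that at the transition state of the 2-chlorophenyl member, 0.14 e. Its partner O8 shows a charge of -0.42 e on O8 at the transition state of the 2-chlorophenyl member, and beside it stands a charge of -0.40 e on O8 at the transition state of the oxazol-2-yl member.

Where does the step end? The reaction energy in electronic energy between the separate, relaxed molecules of the two sides at ωB97M-V/def2-TZVP//B3LYP-D3(BJ)/def2-SVP in the gas phase for the oxazol-2-yl member, -26.6 kcal/mol, is lower than that for the 2-chlorophenyl member, -24.7 kcal/mol.

A second reading of the two barriers remains. The barrier in electronic energy above the separated molecules at B3LYP-D3(BJ)/def2-SVP in the gas phase for the 2-chlorophenyl member, 20.8 kcal/mol, is higher than that for the oxazol-2-yl member, 17.9 kcal/mol.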